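Straight off the drawing, `C[C@H:9]1[C:2](c2ccccc2)=[CH:4][CH2:7][S:8]1(=O)=O>>C/[CH:9]=[C:2](/c1ccccc1)[CH:4]=[CH2:7].O=[S:8]=O`: C9 bears a methyl group and one hydrogen and is the one stereocentre; its neighbour C2 bears the phenyl group; C4 has one hydrogen; C7 is a methylene carbon; S8 bears two oxo oxygens. S8 is held by C9 and C7, and of those two carbons only C9 carries a carbon group, with the phenyl-bearing carbon right next door. The reactant is a cyclic sulfone, a ring of five atoms: one sulfur, four carbons, and one carbon-carbon double bond. The step as drawn takes the sulfur out of the ring: C9-S8 breaks and C7-S8 breaks, and S8 leaves with its two oxygens as sulfur dioxide. In the four-carbon chain left behind, C9-C2 rises to a double bond, C4-C7 rises to a double bond, and C2-C4 drops to a single bond. The product is an open-chain diene: C9 is now an alkene carbon with its methyl group and one hydrogen, no longer a stereocentre, and C7 is a methylene end.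

This reaction's class has a card (the numbers of one class's reactions, counted together), which rests on 36 reactions of our own computing; each is, as drawn, a cheletropic loss of sulfur dioxide from a 3-sulfolene to a diene; these reactions all start from a 2-methyl-3-sulfolene with a group at position 3, or a 2-phenyl-3-sulfolene with a group at position 3 or 4; for each the path counted is the one that forms the new stereogenic double bond in the (E) form. At ωB97M-V/def2-TZVP//B3LYP-D3(BJ)/def2-SVP in the gas phase, all energies are electronic; a barrier counts from the minimum at the reactant end of the path. 36.9 kcal/mol is the card's median barrier, and 29.6 kcal/mol to 38.4 kcal/mol holds eight of ten of its barriers. How far the median of the others carries as an estimate, the members show: left out in turn and given it, they are missed by 2.7 kcal/mol on the mean; for 53% of them it lies within two kcal/mol. Made without this reaction, the estimate is 36.9 kcal/mol. 38.6 kcal/mol is the barrier from this reaction's own calculation. This reaction's barrier falls over the upper end of the span of eight of ten of the card's barriers. 1.7 kcal/mol too low: so the estimate came out, a miss smaller than the card's mean error of 2.7 kcal/mol. For the two breaking bonds the card keeps two counts: one of the shorter and one of the longer in each reaction; at the saddle point, the shorter breaking bond (C9-S8 here) spans 2.13 Å to 2.29 Å over the card's middle eight tenths, is estimated at 2.22 Å and calculated at 2.17 Å; the longer breaking bond (C7-S8 here) spans 2.41 Å to 2.49 Å over the card's middle eight tenths, is estimated at 2.44 Å and calculated at 2.50 Å.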